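`O[CH:4]=[O:5].C[C:3](N)=[CH2:6]`

Start with the bonds, as you always do. Two bonds have to be made: C6-C4 forms and C3-O5 forms. In the same step C3-C6 drops to a single bond and C4-O5 drops to a single bond, and the four labelled atoms end up as a ring of four. Here is the whole thing for the hydrogen member: `O[CH:4]=[O:5].C[C:3](N)=[CH2:6]>>C[C@:3]1(N)[O:5][C@@H:4](O)[CH2:6]1`. The ene partner, `[CH2:6]=[C:3](C)N`, stays as it is throughout. What do we change? One group on the acid partner. In `[O:5]=[CH:4]O` the atom C4 carries a hydrogen, and in `C[C:4](=[O:5])O` it carries a methyl group. Where does that group sit? Directly on a reacting atom: C4 takes up the new bond to C6 and is the carbon end of C4-O5.

You now have three questions. How high is the barrier in each case? What does each transition state look like at the two new bonds? Where does each step end?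

Before any energy, the convention: the level is ωB97M-V/def2-TZVP//B3LYP-D3(BJ)/def2-SVP in the gas phase and the energies are given in electronic energy, unless something else is named; a barrier is counted from the complex of the two partners. With that settled, the calculation gives the effect of the methyl group: from the hydrogen member to the methyl member the barrier in electronic energy above the complex of the two partners at ωB97M-V/def2-TZVP//B3LYP-D3(BJ)/def2-SVP in the gas phase goes up by 4.6 kcal/mol, from 36.4 kcal/mol to 41.0 kcal/mol.

Now look at the transition states. For anything about how far a bond has come, note that the bond orders are of Wiberg's kind, in the IAO basis, at B3LYP-D3(BJ)/def2-SVP. The changed group stands on C4. The bond to ask about at once is the one between C4 and C6. According to the calculation, C6-C4 stands at 77% of its change in bond order at the transition state of the hydrogen member, while O5-C3 stands at 14% of its change in bond order at the transition state of the methyl member. Wait, take the same bond in the other member too: C4-C6 stands at 72% of its change in bond order. And its length? The calculation finds that C4-C6 at the transition state of the methyl member, 1.73 Å, is longer than C6-C4 at the transition state of the hydrogen member, 1.67 Å.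

Then the bond from O5 to C3, one atom away from the methyl group. For its length, the calculation finds that C3-O5 at the transition state of the hydrogen member, 2.28 Å, and O5-C3 at the transition state of the methyl member, 2.27 Å, are about the same. For its progress, the share of its change in bond order that C3-O5 has made at the transition state of the hydrogen member, 19%, and the share of its change in bond order that O5-C3 has made at the transition state of the methyl member, 14%, are about the same.

Which of the two new bonds has come further within each member? The calculation says that at the transition state of the hydrogen member, C3-O5 is less advanced than C6-C4, and at the transition state of the methyl member, C4-C6 is further along than O5-C3. On the position along the path, the calculation finds that the transition state is central in both members.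

Where does each step end? By the calculation, the reaction energy in electronic energy between the minima at the two ends of the path at ωB97M-V/def2-TZVP//B3LYP-D3(BJ)/def2-SVP in the gas phase for the methyl member, 7.6 kcal/mol, is higher than that for the hydrogen member, 5.3 kcal/mol.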